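`C[C:1]1(C)[C:7](=O)[O:2][C@@H:4]1c1ccncc1>>C[C:1](C)=[CH:4]c1ccncc1.O=[C:7]=[O:2]`

`C[C:1]1(C)[C:7](=O)[O:2][C@@H:4]1c1ccoc1>>C[C:1](C)=[CH:4]c1ccoc1.O=[C:7]=[O:2]`

Each of the two reactions drawn here, read from left to right, is a loss of carbon dioxide from a beta-lactone ([2+2] cycloreversion to an alkene). Both the 4-pyridyl member and the 3-furyl member start from the same four-membered lactone ring. Around this ring the atoms run C1, C7, O2, C4 and back to C1. C1 is a quaternary carbon bearing two methyl groups, C7 is the carbonyl carbon with its exocyclic oxygen, O2 is the ring oxygen, and C4 bears one hydrogen and the group that differs. In both reactions C1-C7 and C4-O2 break, and these two bonds share no atom. O2-C7 rises to a double bond, and C7 then holds two double bonds to oxygen: this fragment is the product carbon dioxide. C1-C4 rises to a double bond, which gives the second product, an alkene with the two methyl groups at its C1 end. The one change lies on C4, an atom that loses its bond to O2: the 4-pyridyl member carries a 4-pyridyl group there, and the 3-furyl member carries a 3-furyl group. The six-membered pyridine ring is attached through the carbon opposite its nitrogen. The five-membered furan ring is attached through a carbon separated from its oxygen by one further carbon. For either member a barrier is the height above the reactant at its lowest located minimum; gaps of 1.0 kcal/mol or less are left uncalled; the kind of energy and the level stay the same throughout: electronic energy, at B3LYP-D3(BJ)/def2-SVP; no structure is optimised anew in the solvent model: the geometries are the gas-phase ones. The 4-pyridyl member's barrier stands at 39.3 kcal/mol and the 3-furyl member's at 32.6 kcal/mol in the gas phase; the gap is 6.7 kcal/mol, and the lower barrier is the 3-furyl member's. In a conductor-like polarizable continuum model of acetonitrile the calculation gives 36.5 kcal/mol for the 4-pyridyl member and 26.3 kcal/mol for the 3-furyl member: the two lie 10.2 kcal/mol apart, and the 3-furyl member has the lower barrier. Set against the gas phase, the conductor-like model of acetonitrile moves the 4-pyridyl member's barrier by -2.8 kcal/mol and the 3-furyl member's by -6.3 kcal/mol; the gap, the 3-furyl member's barrier less the 4-pyridyl member's, goes from -6.7 kcal/mol to -10.2 kcal/mol: a move of 3.5 kcal/mol. For the 196 pairs counted in this class, which 106 reactions make up, a single barrier moves by a median of 4.3 kcal/mol, the gap of a pair by a median of 1.4 kcal/mol, signs left aside; eight of ten gaps stay within 3.1 kcal/mol; among the 151 pairs with a called gap in the gas phase the order is the same in the conductor-like model of acetonitrile for 140, the other way round for none and too close to call for 11; the count takes in this pair too. With a further pair of the class in view, take the gap in the gas phase as the estimate of the gap in the conductor-like model of acetonitrile, usually to within 3.1 kcal/mol; a single barrier is another matter: its median move, 4.3 kcal/mol, is at least twice the gap's, 1.4 kcal/mol; none of these numbers says how accurate the continuum model is. With 3.5 kcal/mol, the move of this pair's gap lies beyond the allowance of 3.1 kcal/mol; the pair's order holds: the 3-furyl member has the lower barrier in the gas phase and in the conductor-like model of acetonitrile.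

How often such an estimate holds was counted on some computed cases of the class; for further cases it may hold less often.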